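A: Take `C[C:9](=O)[N:5](C)/[CH:6]=[N:8]/c1ccncc1>>C[C:9](=O)[N:8](c1ccncc1)/[CH:6]=[N:5]/C`. C9-N8 has to form and C9-N5 has to break.

B: What else changes in the drawing? Is anything on C9 touched?

A: The methyl group and the carbonyl oxygen stay on C9 on both sides. N5 carries its methyl group throughout, N8 carries the pyridine ring, and C6 stands between the two nitrogens. On the product side N5-C6 gains double-bond character and C6-N8 drops to a single bond.

B: What class of step is this, as drawn?

A: As drawn, from left to right, this step is a 1,3-shift of an acyl group between the two nitrogens of an amidine.

B: Which structures do we have for it?

A: The saddle point and the minima on both sides were optimised at B3LYP-D3(BJ)/def2-SVP. Three other levels are single points on those geometries: M06-2X/6-31G(d), ωB97M-V/def2-TZVP and ωB97X-D/6-311+G(d,p).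

B: How high is the saddle point above the reactant, then, and how far does that number differ from level to level?

A: We need the convention for that: the level is B3LYP-D3(BJ)/def2-SVP in the gas phase and the energies are given in electronic energy, unless something else is named; a barrier is counted from the reactant at its lowest located minimum.

B: Give me the shifts before the barriers. What happens with the first of the three?

A: Going from B3LYP-D3(BJ)/def2-SVP to M06-2X/6-31G(d)//B3LYP-D3(BJ)/def2-SVP, in electronic energy in the gas phase, raises the barrier, counted from the reactant at its lowest located minimum, by 3.9 kcal/mol.

B: And the remaining two?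

A: Going from B3LYP-D3(BJ)/def2-SVP to ωB97M-V/def2-TZVP//B3LYP-D3(BJ)/def2-SVP, in electronic energy in the gas phase, raises the barrier, counted from the reactant at its lowest located minimum, by 1.5 kcal/mol. Going from B3LYP-D3(BJ)/def2-SVP to ωB97X-D/6-311+G(d,p)//B3LYP-D3(BJ)/def2-SVP, in electronic energy in the gas phase, raises the barrier, counted from the reactant at its lowest located minimum, by 1.3 kcal/mol.

B: Now the barriers themselves, in the same order.

A: On the geometries optimised at B3LYP-D3(BJ)/def2-SVP, the saddle point's and those of the minima on both sides, the barrier in electronic energy above the reactant at its lowest located minimum in the gas phase comes to 38.7 kcal/mol at B3LYP-D3(BJ)/def2-SVP, 42.6 kcal/mol at M06-2X/6-31G(d), 40.2 kcal/mol at ωB97M-V/def2-TZVP and 40.0 kcal/mol at ωB97X-D/6-311+G(d,p).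

B: That leaves the product. What lies between it and the reactant at each level?

A: The optimisation level itself has a reaction energy of 7.1 kcal/mol between the reactant and the product, each at its lowest located minimum, in electronic energy at B3LYP-D3(BJ)/def2-SVP in the gas phase. The single points open with a reaction energy of 6.9 kcal/mol between the reactant and the product, each at its lowest located minimum, in electronic energy at M06-2X/6-31G(d)//B3LYP-D3(BJ)/def2-SVP in the gas phase. Next stands a reaction energy of 5.7 kcal/mol between the reactant and the product, each at its lowest located minimum, in electronic energy at ωB97M-V/def2-TZVP//B3LYP-D3(BJ)/def2-SVP in the gas phase. The third single point brings a reaction energy of 6.1 kcal/mol between the reactant and the product, each at its lowest located minimum, in electronic energy at ωB97X-D/6-311+G(d,p)//B3LYP-D3(BJ)/def2-SVP in the gas phase.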